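`C[N+:6](=[CH2:1])[N-:7]C(=O)c1ccccc1.[CH:4]#[CH:2]>>C[N:6]1[CH2:1][CH:4]=[CH:2][N:7]1C(=O)c1ccccc1`

`CCC(=O)[N-:7][N+:6](C)=[CH2:1].[CH:4]#[CH:2]>>CCC(=O)[N:7]1[N:6](C)[CH2:1][CH:4]=[CH:2]1`

Taken from left to right as drawn, the one reaction is a 1,3-dipolar cycloaddition of an azomethine imine to an alkyne and so is the other.

In both the phenyl member and the ethyl member, the reacting core is the same. On the left-hand side stand two molecules, the azomethine imine and the alkyne. In the azomethine imine, the methylene carbon C1 is doubly bonded to N6, which carries a methyl group and a formal positive charge, and N6 is bonded to N7, which carries a formal negative charge and an acyl group. The alkyne contributes C4 and C2. The right-hand side of each reaction is a single neutral molecule with a five-membered ring. That ring runs N6, C1, C4, C2, N7 and back to N6. Two bonds form, C1-C4 and N7-C2. The double bond C1-N6 drops to a single bond, and the triple bond C4-C2 is a double bond on the right-hand side. The one group that is changed is attached to the carbonyl carbon of the acyl group: a phenyl ring in the phenyl member, an ethyl group in the ethyl member. That carbonyl carbon is next to N7 on both sides, and the changed group stands one atom beyond it.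

The four reaction energies are computed at B3LYP-D3(BJ)/def2-SVP for the gas phase; two reaction energies within 1.0 kcal/mol of each other are too close to call; otherwise the more negative one is named as the lower; a reaction energy is, for both members, the difference between the separate, relaxed molecules of the two sides, left-hand side subtracted from right-hand side; structures are not part of the comparison: reactants and products are those of B3LYP-D3(BJ)/def2-SVP, and so are the harmonic frequencies; in the free energies the temperature is 298.15 K and each molecule is an ideal gas at 1 atm; a product that is one molecule has less free motion than the two reactants had, and only the free energy counts that loss of entropy.

In electronic energy the reaction energy of the phenyl member is -63.0 kcal/mol and that of the ethyl member -66.4 kcal/mol; the ethyl member's reaction energy is the lower of the two, by 3.4 kcal/mol.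

In free energy, -47.2 kcal/mol is computed as the reaction energy of the phenyl member, -50.2 kcal/mol as that of the ethyl member, so that the ethyl member lies 3.0 kcal/mol lower.

The difference, the ethyl member's reaction energy less the phenyl member's, is itself a reaction energy: that of a formal exchange, the ethyl member's reaction run forwards and the phenyl member's run backwards.

As the kind of energy changes, the phenyl member's reaction energy shifts by +15.8 kcal/mol, the ethyl member's by +16.2 kcal/mol; the difference reads -3.4 kcal/mol in electronic energy and -3.0 kcal/mol in free energy and so changes by 0.4 kcal/mol.

For this class the count runs over 79 pairs, which draw on 92 reactions: a pair's difference changes by a median of 0.7 kcal/mol, against 17.6 kcal/mol for a reaction energy alone, both as sizes; in eight pairs out of ten the change is 1.1 kcal/mol or less; a lower member can be named in electronic energy in 55 pairs: in free energy the same member is lower in 54, the other in none, and the call is too close in 1; this pair is part of that count.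

Given a further pair from this class, the difference in electronic energy is kept as the estimate in free energy, with 1.1 kcal/mol either way covering eight cases out of ten; in 54 of the 55 ranked pairs the lower member stays the same; the 0.7 kcal/mol of a difference compares with 17.6 kcal/mol for a reaction energy on its own: at least double; the counts compare one setting with the other and give no verdict on the harmonic treatment.

For this pair the rule is off by 0.4 kcal/mol, a miss within the 1.1 kcal/mol that covers eight pairs in ten; the ethyl member stays the lower member, in electronic energy and in free energy.

How often such an estimate holds was counted on some computed cases of the class; for further cases it may hold less often.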